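In the step `C[C:2](C)=[N+:6]=[N-:3].FC(F)[C:5]#[CH:8]>>C[C:2]1(C)[N:6]=[N:3][C:5](C(F)F)=[CH:8]1`, two new bonds have to be made: C2-C8 joins the carbon of the diazo group to the terminal alkyne carbon, and N3-C5 joins the end nitrogen to the alkyne carbon that carries the difluoromethyl group. C2-N6 drops to a single bond, and C8-C5, a triple bond in the reactant, drops to a double bond. The product `C[C:2]1(C)[CH:8]=[C:5](C(F)F)[N:3]=[N:6]1` holds a ring of five atoms, C2, N6, N3, C5 and C8, with C2 carrying the two methyl groups. The step drawn here, read from left to right, is a 1,3-dipolar cycloaddition of a diazo compound to an alkyne.

How high is the barrier of this step? One saddle point can be quoted as several barriers, so two questions come with it: which kind of energy is meant, and from which starting point is it counted? For what comes next, the level is ωB97M-V/def2-TZVP//B3LYP-D3(BJ)/def2-SVP in the gas phase, the energies are given in electronic energy and a barrier is counted from the separated molecules, unless something else is named. The reference value for the saddle point is a barrier that comes to 8.0 kcal/mol in electronic energy above the separated molecules at ωB97M-V/def2-TZVP//B3LYP-D3(BJ)/def2-SVP in the gas phase. Vibrational corrections come next, and the ladder starts with a barrier that comes to 8.9 kcal/mol in electronic energy with zero-point energy above the separated molecules at ωB97M-V/def2-TZVP//B3LYP-D3(BJ)/def2-SVP in the gas phase. The following rung is a barrier that comes to 8.4 kcal/mol in enthalpy above the separated molecules at ωB97M-V/def2-TZVP//B3LYP-D3(BJ)/def2-SVP in the gas phase. Next stands a barrier that comes to 20.9 kcal/mol in free energy (harmonic, 1 atm) above the separated molecules at ωB97M-V/def2-TZVP//B3LYP-D3(BJ)/def2-SVP in the gas phase. A change in the treatment of the low modes gives a barrier that comes to 21.6 kcal/mol in free energy (low modes after Grimme, 1 atm) above the separated molecules at ωB97M-V/def2-TZVP//B3LYP-D3(BJ)/def2-SVP in the gas phase. The standard state of a free energy is the reference concentration or pressure at which every species is taken to stand, and for a dissolved species that reference is a fixed molarity. Moved to that reference, the harmonic treatment shows a barrier that comes to 19.0 kcal/mol in free energy (harmonic, 1 M) above the separated molecules at ωB97M-V/def2-TZVP//B3LYP-D3(BJ)/def2-SVP in the gas phase. The low-mode treatment shows a barrier that comes to 19.7 kcal/mol in free energy (low modes after Grimme, 1 M) above the separated molecules at ωB97M-V/def2-TZVP//B3LYP-D3(BJ)/def2-SVP in the gas phase.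

So far every value starts from the separated molecules. Where else can the count begin? The minimum at the reactant end of the path is the complex of the two partners, a zero of its own. From that complex the calculation has a barrier that comes to 12.4 kcal/mol in electronic energy above the complex of the two partners at ωB97M-V/def2-TZVP//B3LYP-D3(BJ)/def2-SVP in the gas phase. The matching entry for the low-mode free energy is a barrier that comes to 14.1 kcal/mol in free energy (low modes after Grimme, 1 M) above the complex of the two partners at ωB97M-V/def2-TZVP//B3LYP-D3(BJ)/def2-SVP in the gas phase. The distance between the two zeros has a figure of its own. Counted from the complex of the two partners the barrier in electronic energy at B3LYP-D3(BJ)/def2-SVP in the gas phase is 6.6 kcal/mol higher than counted from the separated molecules. One caution: in a basis of this size each partner borrows the other's basis functions once the two are close, which lowers the complex and the transition state by a few kcal/mol against the separated molecules (basis-set superposition).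

Where does the step lead? The step has a reaction energy of -59.4 kcal/mol in electronic energy between the minima at the two ends of the path at ωB97M-V/def2-TZVP//B3LYP-D3(BJ)/def2-SVP in the gas phase. The path shows a reaction energy of -53.4 kcal/mol in electronic energy between the minima at the two ends of the path at B3LYP-D3(BJ)/def2-SVP in the gas phase.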